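Look first at what sits on the reacting atoms. The azide `CC(C)(C)[N:2]=[N+:3]=[N-:5]` carries a tert-butyl group on N2, and its far end, N5, carries nothing. The alkene `[CH2:4]=[C:8](C)CO` has a bare methylene end, C4, and an inner carbon, C8, that bears one methyl group and one hydroxymethyl group. Here is the reaction as drawn: `CC(C)(C)[N:2]=[N+:3]=[N-:5].C[C:8](CO)=[CH2:4]>>CC(C)(C)[N:2]1[N:3]=[N:5][CH2:4][C@@:8]1(C)CO`. Two bonds form, N2-C8 and N5-C4, and a ring of five atoms closes. Swap the hydroxymethyl group for a second methyl group and you have the alkene of the methyl member, `[CH2:4]=[C:8](C)C`. The azide stays as it was. The change sits on C8, an atom that takes on a new bond.

What would you expect from the structures alone? The forecaster reasoned that the hydroxymethyl group would draw electrons slightly from the alkene and should raise the barrier a little. The forecaster judged the group marginally larger than methyl at C8, and that should add a small penalty too. The forecaster pictured the hydroxyl group reaching toward N3 or N5 at the transition state. That contact would be open to the hydroxymethyl member alone, and it should outweigh both penalties. The forecaster concluded that the hydroxymethyl member would have the lower barrier, and it guessed a size for the gap.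

Energies are given in electronic energy at ωB97M-V/def2-TZVP//B3LYP-D3(BJ)/def2-SVP in the gas phase and a barrier is counted from the separated molecules, unless something else is named. Take the direction first: the blind forecast that the hydroxymethyl member would have the lower barrier holds: the barrier in electronic energy above the separated molecules at ωB97M-V/def2-TZVP//B3LYP-D3(BJ)/def2-SVP in the gas phase for the hydroxymethyl member, 19.1 kcal/mol, is lower than that for the methyl member, 22.4 kcal/mol. The blind forecast of 1.5 kcal/mol for the gap by which the hydroxymethyl member would lie below the other, both barriers taken in electronic energy above the separated molecules at ωB97M-V/def2-TZVP//B3LYP-D3(BJ)/def2-SVP in the gas phase, came out 1.8 kcal/mol too small, which counts as a hit. In the calculation, the barrier in electronic energy above the separated molecules at ωB97M-V/def2-TZVP//B3LYP-D3(BJ)/def2-SVP in the gas phase of the hydroxymethyl member lies 3.3 kcal/mol below that of the methyl member.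

Now open up the two transition states. By bond order is meant the Wiberg bond order in the IAO basis, by charge the IAO charge, at B3LYP-D3(BJ)/def2-SVP. Ask about N2-C8 at the changed carbon, then about N5-C4 at the methylene end. How far has each bond come, and what charge do N2 and C4 carry? The two members are about the same in the share of its change in bond order that N2-C8 has made, the share of its change in bond order that N5-C4 has made, the charge on N2 and the charge on C4, all at the transition state. And the position on the path? The transition state is early in both members.

What about the changed carbon itself? C8 shows a charge of 0.06 e on C8 at the transition state of the hydroxymethyl member, beside a charge of 0.08 e on C8 at the transition state of the methyl member. At the other end of the azide, N5 has a charge of -0.17 e on N5 at the transition state of the hydroxymethyl member, beside a charge of -0.19 e on N5 at the transition state of the methyl member.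

Where does the step end? Both members close to the same kind of ring. The reaction energy in electronic energy between the separate, relaxed molecules of the two sides at ωB97M-V/def2-TZVP//B3LYP-D3(BJ)/def2-SVP in the gas phase for the hydroxymethyl member, -29.1 kcal/mol, is lower than that for the methyl member, -25.7 kcal/mol.

Finally, ask how far the effect hangs on the method. The barrier in electronic energy above the separated molecules at B3LYP-D3(BJ)/def2-SVP in the gas phase for the hydroxymethyl member, 11.4 kcal/mol, is lower than that for the methyl member, 16.1 kcal/mol.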